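`C1COC([C@@H:5]([O:2][CH:7]=[CH2:1])[CH:8]=[CH2:3])O1`

Start at C5, a stereocentre with one hydrogen and three other neighbours: the oxygen O2, the vinyl carbon C8 and one carbon of an acetal ring. That ring has five members, two oxygens and three carbons, and none of its atoms is labelled. O2 carries a second vinyl group on its other side, with C7 double-bonded to the methylene end C1. C8 is double-bonded to a methylene end as well, C3. So O2 joins a vinyl group to an allyl group made of C5, C8 and C3, and the compound is an allyl vinyl ether with the acetal ring on its allylic carbon.

The reaction as drawn is `C1COC([C@@H:5]([O:2][CH:7]=[CH2:1])[CH:8]=[CH2:3])O1>>C1COC(/[CH:5]=[CH:8]/[CH2:3][CH2:1][CH:7]=[O:2])O1`.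

Walk along the chain from one methylene end to the other: C1, C7, O2, C5, C8, C3. That is six atoms in a row, with a double bond at each end of the row and the single bond O2-C5 in the middle, the layout of a Claisen rearrangement. C1-C3 forms between the two methylene ends, and O2-C5 breaks in the same step. C7-O2 rises to a double bond and C1-C7 drops to a single bond, which turns the vinyl ether part into an aldehyde. On the allyl side, C5-C8 rises to a double bond and C8-C3 drops to a single bond. That makes one bond formed, one broken and four that only change order. The product is `[O:2]=[CH:7][CH2:1][CH2:3]/[CH:8]=[CH:5]/C1OCCO1`: an aldehyde at C7, the two methylene groups C1 and C3, and a trans double bond between C8 and C5 that carries the acetal ring. C5 is a stereocentre in the reactant and an alkene carbon in the product.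

At the transition state the calculation has the six reacting atoms in a ring of six atoms, a chair. How high is the barrier to get there?

Each number in a solvent rests on single points at the gas-phase geometries, in electronic energy at B3LYP-D3(BJ)/def2-SVP, and is set against the gas phase; the barrier is counted from the minimum at the reactant end of the path; up to 0.5 kcal/mol counts as about the same. The calculation gives the rearrangement a barrier of 24.8 kcal/mol in the gas phase. For acetonitrile, the conductor-like model lowers the barrier by 0.3 kcal/mol; SMD lowers it by 0.4 kcal/mol: both count as about the same as in the gas phase. For toluene, the conductor-like model lowers the barrier by 0.1 kcal/mol; SMD lowers it by 0.6 kcal/mol: the first counts as about the same as in the gas phase. Acetonitrile and toluene leave the barrier about where the other does, 0.2 kcal/mol apart, both in the conductor-like model.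

By charge is meant the IAO charge. The labelled atoms are the methylene carbons C1 and C3, the vinyl carbons C7 and C8, the ether oxygen O2 and the ring-bearing carbon C5; C1-C3 forms and O2-C5 breaks, C7-O2 and C5-C8 rise to double bonds, and C1-C7 and C8-C3 drop to single bonds. Signs aside, the labelled atoms bear about as much charge at the transition state as at the reactant end of the path. Take 100 steps computed alike whose labelled atoms bear about as much charge, signs aside, at the transition state: acetonitrile in the conductor-like model lowers the barrier in 51 of them, leaves it about the same in 33 and raises it in 16; this step is among the 33 with about the same barrier; in SMD acetonitrile leaves this step's barrier about the same.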